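A: Take `C[B:2](C)[C:5](C)(C)[C:9](C1CC1)=[O:3]>>C[B:2](C)[O:3][C:9](C1CC1)=[C:5](C)C`: how high is the barrier of this step, and what becomes of it when the cyclopropyl group on C9 gives way to an ethyl group, as in `CCC(=O)C(C)(C)B(C)C`?

B: Where does the varied group stand relative to the reacting atoms?

A: On C9. Boron B2 moves from C5 to O3: B2-O3 forms and B2-C5 breaks. C9 stands on neither of those two bonds, but it is joined to both C5 and O3, so the group sits next to the atoms that exchange boron. In the drawn product, C5-C9 has risen to a double bond and C9-O3 has dropped to a single bond. The cyclopropyl group is a three-membered ring, and the ethyl group is an open chain of two carbons. Everything else in the two molecules is the same, including the two methyl groups on B2 and the two on C5.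

B: Then the open questions are plain. What does the exchange do to the barrier, what does it do at the transition state, and where does the step end? Begin with the barrier.

A: For the energies, here the level is ωB97M-V/def2-TZVP//B3LYP-D3(BJ)/def2-SVP in the gas phase, energies are told in electronic energy and a barrier is measured from the reactant at its lowest located minimum, save where something else is named. In the calculation, from the cyclopropyl member to the ethyl member the barrier in electronic energy above the reactant at its lowest located minimum at ωB97M-V/def2-TZVP//B3LYP-D3(BJ)/def2-SVP in the gas phase goes up by 1.1 kcal/mol, from 8.6 kcal/mol to 9.7 kcal/mol.

B: Now the transition state of each member. Where does it stand on the path?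

A: For the bonds at the saddle point, by bond order is meant the Wiberg bond order in the IAO basis, at B3LYP-D3(BJ)/def2-SVP. As for its position, the transition state is central in both members.

B: C5 is the carbon joined to C9, and it gives up boron. The next bond to ask about is B2-C5, then B2-O3. How far has each come in the two members, and how evenly do they change?

A: On those counts, the two members are about the same in the mean share of their change in bond order that the two forming and breaking bonds have made, the share of its change in bond order that B2-O3 has made, the share of its change in bond order that B2-C5 has made and the synchronicity, all at the transition state.

B: And the far end of the step, with the boron on O3?

A: For the two products, the reaction energy in electronic energy between the reactant and the product, each at its lowest located minimum at ωB97M-V/def2-TZVP//B3LYP-D3(BJ)/def2-SVP in the gas phase for the cyclopropyl member, -18.6 kcal/mol, is higher than that for the ethyl member, -20.5 kcal/mol.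

B: One thing remains: what do the two barriers come to with the method that gave the geometries?

A: With that method, the barrier in electronic energy above the reactant at its lowest located minimum at B3LYP-D3(BJ)/def2-SVP in the gas phase for the ethyl member, 10.4 kcal/mol, is higher than that for the cyclopropyl member, 9.2 kcal/mol.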